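`C[C:3](C)=[S+:2][O-:8].CC(=O)OCC[C:7]#[CH:9]`

Ring first. Five atoms take part, C3, S2, O8, C7 and C9, and they close up in `C[C:3](C)=[S+:2][O-:8].CC(=O)OCC[C:7]#[CH:9]>>CC(=O)OCC[C:7]1=[CH:9][C:3](C)(C)[S:2][O:8]1`. Two bonds form: C3-C9 and O8-C7. C3-S2 drops to a single bond, and C9-C7 is drawn triple in the alkyne and double in the ring. That is the acetoxymethyl member, with the alkyne `C#CCCOC(C)=O`. The dimethoxymethyl member brings `C#CCC(OC)OC` to the same molecule, `CC(C)=[S+][O-]`.

Where is the change? C9 carries a hydrogen in both members. C7 carries a methylene in both, and that methylene carries the varied group: acetoxymethyl in one alkyne, dimethoxymethyl in the other. The varied group stands on no atom that gains a bond, but on a neighbour of one; it sits one atom out from C7.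

Open questions for myself. Does a group out there touch the barrier at all? If it does, does anything shift at the bond on C7, or at the one on C9? Does the end of the step move?

Energies need a convention: the setting, unless another is named: electronic energy, ωB97M-V/def2-TZVP//B3LYP-D3(BJ)/def2-SVP, the gas phase, with a barrier measured from the separated molecules. On the barrier itself, going from the acetoxymethyl member to the dimethoxymethyl member lowers the barrier in electronic energy above the separated molecules at ωB97M-V/def2-TZVP//B3LYP-D3(BJ)/def2-SVP in the gas phase by 1.2 kcal/mol, from 22.6 kcal/mol to 21.4 kcal/mol.

Now the two transition states, bond by bond. Bond orders are Wiberg bond orders in the IAO basis, at B3LYP-D3(BJ)/def2-SVP. O8-C7 is the new bond at C7, the ring atom that carries the chain. C3-C9 is the new bond at the other alkyne carbon. How long is each at the saddle point, how far has each come, and how evenly, member against member? The two members are about the same in the C3-C9 distance, the O8-C7 distance, the mean share of their change in bond order that the two forming bonds have made and the synchronicity, all at the transition state.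

Inside the dimethoxymethyl member, which of the two new bonds has come further? At the transition state of the dimethoxymethyl member, O8-C7 is less advanced than C3-C9. And where on the path do the saddle points stand? The transition state is early in both members.

The step ends in the rings `CC(=O)OCCC1=CC(C)(C)SO1` and `COC(CC1=CC(C)(C)SO1)OC`, and for these the reaction energy in electronic energy between the separate, relaxed molecules of the two sides at ωB97M-V/def2-TZVP//B3LYP-D3(BJ)/def2-SVP in the gas phase for the acetoxymethyl member, -50.5 kcal/mol, and that for the dimethoxymethyl member, -49.9 kcal/mol, are about the same.

One more pair of barriers to set beside the ones above: the barrier in electronic energy above the separated molecules at B3LYP-D3(BJ)/def2-SVP in the gas phase for the acetoxymethyl member, 10.7 kcal/mol, and that for the dimethoxymethyl member, 10.9 kcal/mol, are about the same.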